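Look at the ether `C/C=C/COc1ccc(C#N)cc1` with me, and read it with its labels: `C/[CH:13]=[CH:9]/[CH2:2][O:7][c:5]1[cH:11][cH:3][c:12](C#N)[cH:4][cH:8]1`. What sits on the reacting atoms? O7 links the methylene carbon C2 to the ring carbon C5. C2 is joined to C9, and C9 is doubly bonded to C13, which carries a methyl group. On the ring, C11 stands next to C5 and bears a hydrogen, and C12, opposite C5, carries the cyano group.

Now the product, `C[C@H:13]([CH:9]=[CH2:2])[C@H:11]1[C:5](=[O:7])[CH:8]=[CH:4][C:12](C#N)=[CH:3]1`. Which bonds must change? C11-C13 forms and O7-C2 breaks. C5-O7 rises to a double bond, and so you have a ketone. C2-C9 rises to a double bond, while C9-C13 drops to a single bond. C11 now holds four single bonds, and the benzene ring has become a cyclohexadienone.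

What does the saddle point look like? Six of the labelled atoms, O7, C2, C9, C13, C11 and C5, form a ring there, in a chair shape, and C3-C12 and C4-C8 lie outside that ring.

How high is the barrier, and how does the number depend on the level that is asked? You need a convention here: what follows is electronic energy at B3LYP-D3(BJ)/def2-SVP in the gas phase wherever nothing else is named, with each barrier counted from the reactant at its lowest located minimum. The saddle point and the minima on both sides were optimised at B3LYP-D3(BJ)/def2-SVP, and every other level is a single point on those structures. For this rearrangement the barrier in electronic energy above the reactant at its lowest located minimum in the gas phase, always with the saddle point and the minima on both sides as optimised at B3LYP-D3(BJ)/def2-SVP, comes to 34.9 kcal/mol at B3LYP-D3(BJ)/def2-SVP, 38.8 kcal/mol at ωB97X-D/6-311+G(d,p) and 42.7 kcal/mol at ωB97X-D/def2-SVP.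

What about the energy of the dienone against the ether? The geometry's own level yields a reaction energy of 15.4 kcal/mol in electronic energy between the separate, relaxed molecules of the two sides at B3LYP-D3(BJ)/def2-SVP in the gas phase. Next you have a reaction energy of 11.3 kcal/mol in electronic energy between the separate, relaxed molecules of the two sides at ωB97X-D/6-311+G(d,p)//B3LYP-D3(BJ)/def2-SVP in the gas phase. The remaining level returns a reaction energy of 13.8 kcal/mol in electronic energy between the separate, relaxed molecules of the two sides at ωB97X-D/def2-SVP//B3LYP-D3(BJ)/def2-SVP in the gas phase.

And how do the barriers stand against the geometry's own level? Set against B3LYP-D3(BJ)/def2-SVP, ωB97X-D/6-311+G(d,p)//B3LYP-D3(BJ)/def2-SVP raises the barrier, counted from the reactant at its lowest located minimum, by 3.9 kcal/mol, both in electronic energy in the gas phase. Set against B3LYP-D3(BJ)/def2-SVP, ωB97X-D/def2-SVP//B3LYP-D3(BJ)/def2-SVP raises the barrier, counted from the reactant at its lowest located minimum, by 7.9 kcal/mol, both in electronic energy in the gas phase.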